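The bonds to make and break come straight from the drawing: `C[N+:5](C)([O-:9])[CH2:4][CH2:1]C(=O)C(F)(F)F>>C[N:5](C)[OH:9].O=C(C(F)(F)F)[CH:1]=[CH2:4]`. As drawn, from left to right, this step is a Cope elimination. H1-O9 forms, H1-C1 breaks and C4-N5 breaks: one new bond, two lost, and the whole change starts from a single molecule. The reactant `C[N+:5](C)([O-:9])[CH2:4][CH2:1]C(=O)C(F)(F)F` is an amine oxide. N5 carries the formal plus charge and four substituents: two methyl groups, O9 and the methylene carbon C4. O9 carries the formal minus charge and has no hydrogen of its own. C4 is joined to C1, another methylene carbon, and H1 is one of the two hydrogens on C1. C1 also bears the carbonyl carbon of a ketone, and the other side of that carbonyl is a trifluoromethyl group. Two products come apart: `C[N:5](C)[OH:9]`, where N5 is neutral and O9 now bears the former H1, and `[CH2:4]=[CH:1]C(=O)C(F)(F)F`, an enone in which C1-C4 rises to a double bond. Barriers from the reactant at its lowest located minimum, in electronic energy, in the gas phase, on geometries optimised at B3LYP-D3(BJ)/def2-SVP. Between B3LYP-D3(BJ)/def2-SVP and B3LYP-D3(BJ)/def2-TZVP this step's barrier moves by +0.4 kcal/mol: from 9.3 kcal/mol to 9.7 kcal/mol. Of its class 58 steps are computed alike: for them that move has a median of +2.9 kcal/mol, and eight of ten lie between +1.7 kcal/mol and +3.7 kcal/mol: this step lies under the lower end of that span. For a next step computed alike expect the barrier at B3LYP-D3(BJ)/def2-TZVP within 1.2 kcal/mol of its barrier at B3LYP-D3(BJ)/def2-SVP plus the class's median: eight of ten or more of the counted steps lay inside. With nothing added this step's barriers at B3LYP-D3(BJ)/def2-SVP and at B3LYP-D3(BJ)/def2-TZVP lie 0.4 kcal/mol apart; with the median added the sum reads 12.2 kcal/mol and misses by 2.5 kcal/mol: outside the allowance; for this one step adding the median widens the miss. The 58 steps counted include this step.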